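`[NH2:7][C-:15]=[N+:4]=[NH:1].C[C:2]#[N:14]>>[H]/[N:1]=[N:4]\[C:15]([C:2](C)=[NH:14])=[N:7]/[H]` is the first reaction. `N[N:13]=[C:5]=O.N[CH:3]=[O:9]>>N[N:13]1[C:5](=O)[O:9][C@H:3]1N` is the second reaction. Which has the higher barrier, the addition of the charged amino-bearing carbon to acetonitrile with a hydrogen passing from nitrogen to nitrogen, or the closure of a four-membered ring from the amino isocyanate and formamide, and does the order seen in electronic energy remain in free energy?

I start with the first reaction. Two molecules go in. One is `[NH2:7][C-:15]=[N+:4]=[NH:1]`. I read it atom by atom. N1 is an end nitrogen with one hydrogen. It is drawn doubly bonded to N4. N4 carries a formal positive charge and is drawn doubly bonded to C15. C15 carries a formal negative charge. C15 also holds N7, an amino group. One of the two hydrogens on N7 is H7. I mark that hydrogen. The other molecule is `C[C:2]#[N:14]`, acetonitrile. A methyl group sits on C2. C2 is triply bonded to N14. Those two atoms are the cyano group.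

Now the product, `[H]/[N:1]=[N:4]\[C:15]([C:2](C)=[NH:14])=[N:7]/[H]`. I commit to the bonds one at a time. C15-C2 forms: the charged carbon joins the nitrile carbon. N14-H7 forms: the nitrile nitrogen takes the marked hydrogen. N7-H7 breaks: the amino group hands it over. Two bonds form, one breaks. Next I go along the chain. C15-N4 drops to a single bond. C15-N7 rises to a double bond. The triple bond of the cyano group is drawn double in the product. N1 and N4 are drawn doubly bonded on both sides of the arrow. The formal charges are gone.

What is new at the end? A carbon-carbon link between the two molecules. Two imine groups, one at C15 with N7, one at C2 with N14. A diazene unit, N1 and N4, attached to C15. The product is an open chain. No ring is drawn in it.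

At the saddle point five of the seven named atoms form a ring. I trace it: C15, C2, N14, H7, N7, and back to C15. N4 and N1 stand outside it. One changing bond lies outside the ring as well.

On to the second reaction. Again two molecules. `N[N:13]=[C:5]=O` is an isocyanate with an amino group on its nitrogen. N13 bears that amino group. N13 is doubly bonded to C5. C5 is doubly bonded to an oxygen that has no label. `N[CH:3]=[O:9]` is formamide. C3 holds one hydrogen and an amino group. C3 is doubly bonded to O9.

The product is `N[N:13]1[C:5](=O)[O:9][C@H:3]1N`. N13-C3 forms. C5-O9 forms. Two bonds form, none breaks. C3-O9 drops to a single bond. N13-C5 drops to a single bond. At the saddle point the reacting atoms form a ring of four atoms: N13, C5, O9, C3. The drawn product holds a four-membered ring. Its members are one nitrogen, one carbonyl carbon, one oxygen and one carbon with four single bonds. The unlabelled oxygen stays doubly bonded to C5, outside the ring. Both amino groups are untouched, one on N13, one on C3. C3 keeps its hydrogen and is drawn as a stereocentre.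

Where are the two alike? Both join two molecules by two new bonds. Both carry amino groups. Both use a multiple bond between carbon and a heteroatom: a cyano group in the addition, a carbonyl group in the closure. Where do they part? The addition ends as an open chain, the closure as a ring. The addition moves a hydrogen, and one bond is cut. In the closure every hydrogen stays on its atom. Oxygen appears in the closure alone. Formal charges appear in the addition's starting molecule alone.

I count bonds to hydrogen off the drawings. In the addition: one on N1, two on N7, three in the methyl group. Six. In the closure: two in each amino group, one on C3. Five.

Reading the two drawings against each other, in the first reaction a hydrogen is among the atoms whose bonds form or break, in the second reaction none is; both start from two molecules and end as one.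

The level is ωB97M-V/def2-TZVP on geometries from B3LYP-D3(BJ)/def2-SVP in the gas phase throughout; each barrier is counted from the separated molecules. Zero-point and thermal terms come from a frequency calculation at B3LYP-D3(BJ)/def2-SVP, at 298.15 K. The barrier of the first reaction, kind by kind, in kcal/mol: 20.5 (electronic energy), 19.9 (with zero-point energy), 18.8 (enthalpy), 31.0 (free energy, harmonic, 1 atm), 29.2 (free energy, low modes after Grimme, 1 M). For the second reaction, in kcal/mol: 17.5 in electronic energy, 19.6 with zero-point energy, 18.2 as an enthalpy, 32.1 as a free energy (harmonic, 1 atm), 30.1 as a free energy (low modes after Grimme, 1 M). Moving the standard state from 1 atm to 1 M lowers both free-energy barriers by 1.9 kcal/mol at 298.15 K (RT ln 24.46): in each reaction two molecules become one saddle point. The low modes' treatment after Grimme moves the first reaction's barrier by +0.1 and the second's by -0.1 kcal/mol in the last step, apart from the standard state.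

Back to the addition to the nitrile and the ring closure: the first reaction's barrier is the higher by 3.0 kcal/mol in electronic energy; in free energy (low modes after Grimme, 1 M) no more than 1.0 kcal/mol lies between the two. My addition passes H7 from N7 to N14, nitrogen to nitrogen, and among the 206 reactions from two molecules, where a hydrogen goes from nitrogen to nitrogen, the zero-point step has a median of -0.1 and its first and last tenth at -1.5 and +1.5 kcal/mol: the first reaction's, -0.6 kcal/mol, lies between these two tenths. The closure joins N13, C5, O9 and C3 in a ring of four atoms: +2.1 kcal/mol is the second reaction's zero-point step; the 346 reactions from two molecules with no hydrogen among the atoms whose bonds form or break, whose changing bonds close a ring of four, have a median of +1.3, with the first tenth at +0.5 and the last at +2.3 kcal/mol: it lies between the two tenths. Side by side now, addition and closure: with zero-point energy the first reaction's barrier changes by -0.6 and the second reaction's by +2.1 kcal/mol: the lower step, by 2.7 kcal/mol, is the first reaction's. N7-H7 is the bond to hydrogen that breaks in the addition, and the first reaction has six modes above 2,500 cm-1 in the two separate molecules and five at the saddle point; the second has five and five; in both the first count equals the number of bonds to hydrogen atoms; the first reaction has one such mode fewer at its saddle point and one bond to hydrogen that breaks, N7-H7; the second reaction has none fewer and none that breaks. Bonds to hydrogen on one side, everything else on the other: of the two zero-point steps the modes above 2,500 cm-1 give -5.4 in the first reaction and +0.3 kcal/mol in the second, 5.7 kcal/mol apart, the lower in the first reaction; all other modes together give +4.8 in the first and +1.8 kcal/mol in the second. With the hydrogen-passing addition placed beside the ring closure, in this pair, as in 72 of 100 of its kind, the lower zero-point step is that of the reaction with a hydrogen among the atoms whose bonds form or break. The modes above 2,500 cm-1 are the stretches of the bonds to hydrogen; in the first reaction the hydrogen whose bond breaks has no such stretch at the saddle point, and that stretch's zero-point energy comes off the barrier.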